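Note to self, reactant end of the path: every bond still stands as drawn on the left of `COC(=O)O[C@@H:4](C)[C:9](=O)[CH:6]=[N+:7]=[N-:8]>>COC(=O)O[C@@H:4](C)[CH:6]=[C:9]=O.[N:7]#[N:8]`. The step drawn here, read from left to right, is a Wolff rearrangement.

Go through the left side, `COC(=O)O[C@@H:4](C)[C:9](=O)[CH:6]=[N+:7]=[N-:8]`, atom by atom. Starting at the unlabelled end, a methoxy group sits on a carbonyl carbon, and that carbonyl carbon carries a further oxygen, which joins on to C4. So the group on C4 is a methyl carbonate, attached through oxygen. C4 also carries one hydrogen and one methyl group, and it is drawn as a stereocentre. Its fourth neighbour is C9, a ketone carbon with its own oxygen. On its other side C9 is joined to C6, which carries one hydrogen and the diazo unit: N7 with the formal plus charge, N8 with the formal minus charge. The whole molecule is a neutral diazo ketone.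

The right side has two molecules, `COC(=O)O[C@@H:4](C)[CH:6]=[C:9]=O` and `[N:7]#[N:8]`. The organic one is a ketene, with C6 and C9 in a chain of double bonds that ends at the oxygen on C9. The other is dinitrogen, made of N7 and N8. Formal charges are gone on this side.

Now the bookkeeping. C4-C6 forms. C4-C9 breaks. C6-N7 breaks, and this is the bond that releases the dinitrogen. That makes two bonds breaking and one forming. C9-C6 rises to a double bond, and N7-N8 rises from the drawn double bond to a triple bond.

Atom by atom, then. C4 keeps its hydrogen, its methyl group and its carbonate oxygen, and its fourth neighbour changes from C9 to C6; it is still drawn as a stereocentre on the right. C6 keeps its hydrogen and C9, and exchanges N7 for C4. C9 keeps its oxygen and C6, and ends up with two neighbours in place of three. The carbonate group itself is a spectator as drawn: its bonds appear nowhere on the list of changes, and it travels with C4 from C9 to C6.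

Energies are electronic, at B3LYP-D3(BJ)/def2-SVP in the gas phase, counted from the minimum at the reactant end of the path; how far a bond has come means the share made of its change in Wiberg bond order between the path's two ends. This step's barrier is 43.8 kcal/mol and its reaction energy -25.5 kcal/mol. The saddle point has C4-C6 at 2.23 Å (bond order 0.17), C4-C9 at 1.64 Å (bond order 0.73) and C6-N7 at 2.10 Å (bond order 0.26). The 90 steps of its class, computed alike, have a median of 40% for how far the three forming and breaking bonds have come at the saddle point, and eight of ten lie between 39% and 41%; here it is 40% on the mean: this step lies at that median. Up to a reaction energy of -23.2 kcal/mol, their median, these steps make up the more downhill half, with saddle points at a median of 40%; the other half at 40%: in this class the two halves do not part clearly; this step is of the more downhill half. From class to class: of the 87 classes computed alike, the third whose median reaction energies are the most downhill (-107.9 kcal/mol to -31.5 kcal/mol) has its classes' saddle points at a median of 27%, the middle third 39%, the third at the uphill end (-9.5 kcal/mol to +39.7 kcal/mol) 51%; this step's class, at -23.2 kcal/mol, is of the middle third; for related steps textbooks know this direction, the more downhill the earlier the saddle point, as the Hammond postulate. On the same geometries the more reliable ωB97M-V/def2-TZVP gives this step a barrier of 35.0 kcal/mol and a reaction energy of -37.2 kcal/mol. At ωB97M-V/def2-TZVP the median reaction energy for this step's class would be about -33 kcal/mol in place of -23.2 kcal/mol.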